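`[CH2:8]=[N+:7]=[N-:6].CC(C)(C)O[CH:5]=[C:3](C)C>>CC(C)(C)O[C@H:5]1[CH2:8][N:7]=[N:6][C:3]1(C)C`

`[CH2:8]=[N+:7]=[N-:6].COC(OC)[CH:5]=[C:3](C)C>>COC(OC)[C@@H:5]1[CH2:8][N:7]=[N:6][C:3]1(C)C`

The two reactions drawn here belong to one class: read from left to right, each is a 1,3-dipolar cycloaddition of a diazo compound to an alkene.

The two structures differ at one position, the group on C5. The tert-butoxy member carries a tert-butoxy group there, bound to C5 through its oxygen; the dimethoxymethyl member carries a dimethoxymethyl group, bound through a carbon that holds one hydrogen and two methoxy groups. The rest of the two drawings is the same. The diazo partner in both is diazomethane, a chain of the methylene carbon C8, N7 and N6, with a formal positive charge on N7 and a formal negative charge on N6. In each alkene a double bond joins C5, which also bears one hydrogen, to C3, which bears two methyl groups. In both reactions two bonds form, C8-C5 and N6-C3, and no bond is drawn as breaking. C5-C3 drops to a single bond, and C8-N7 drops to a single bond. The changed group stands directly on C5, an atom that gains a bond. Each product is a neutral five-membered ring of C3, C5, C8, N7 and N6, with a double bond between N6 and N7. In each product the varied group remains on C5, which is drawn as a stereocentre.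

The barriers are given in electronic energy, all of them at B3LYP-D3(BJ)/def2-SVP; for either member a barrier is the height above the separated molecules; at 1.0 kcal/mol or less a gap counts as too close to call; the energies in both media rest on the geometries optimised in the gas phase.

The tert-butoxy member comes to a barrier of 17.4 kcal/mol in the gas phase, the dimethoxymethyl member to one of 13.8 kcal/mol; the dimethoxymethyl member's is the lower by 3.6 kcal/mol.

In a conductor-like polarizable continuum model of toluene, the tert-butoxy member has a barrier of 18.3 kcal/mol and the dimethoxymethyl member one of 14.3 kcal/mol: the dimethoxymethyl member has the lower barrier, by 4.0 kcal/mol.

The barriers move by +0.9 kcal/mol for the tert-butoxy member and by +0.5 kcal/mol for the dimethoxymethyl member between the gas phase and the conductor-like model of toluene: the gap (the dimethoxymethyl member's barrier less the tert-butoxy member's) goes from -3.6 kcal/mol to -4.0 kcal/mol and so moves by 0.4 kcal/mol.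

With 143 pairs of 163 reactions of this class counted, 0.5 kcal/mol is the median size of a barrier's move and 0.3 kcal/mol that of a gap's; eight of ten gaps move by 0.6 kcal/mol or less; 119 of the pairs have a gap that is called in the gas phase: in the conductor-like model of toluene the order is kept in 118 of these, turned round in none and too close to call in 1; the class's count takes in this pair too.

Should a further pair of this class come up, the estimate of the gap in the conductor-like model of toluene is the gap in the gas phase, to within 0.6 kcal/mol in eight cases of ten; a single barrier moves further, though by less than twice as much: 0.5 kcal/mol in the median against 0.3 kcal/mol; these numbers are on the change of medium alone, not on how true the continuum model is.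

The gap of this pair moves by 0.4 kcal/mol, which lies within the 0.6 kcal/mol that covers eight cases of ten; and the order stands: the lower barrier is the dimethoxymethyl member's in the gas phase and in the conductor-like model of toluene.

How often such an estimate holds was counted on some computed cases of the class; for further cases it may hold less often.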